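In the reaction as drawn, `COC(=O)[C:2]1=[CH:3][C@@H:7]2C[C@@H](C(=O)C(F)(F)F)[C@H:8]1[O:4][C:1]2=O>>COC(=O)[C:2]1=[CH:8][C@H](C(=O)C(F)(F)F)C[CH:7]=[CH:3]1.O=[C:1]=[O:4]`, a methyl ester group sits on C2, and a trifluoroacetyl group sits on the ring carbon next to C8. A methylene group joins that carbon to C7. The reactant is a lactone with one carbon ring of six atoms. Within that ring C2 carries a double bond to C3, which bears one hydrogen and is joined to C7. C7 and C8 each bear one hydrogen as well, and C8 is joined to C2. The lactone unit spans these two ring atoms: C7 holds the carbonyl carbon C1, C1 is joined to the ring oxygen O4, and O4 is joined to C8. In the step, C7-C1 and C8-O4 break, and the unit departs as carbon dioxide, in which O4-C1 rises to a double bond and C1 bears two oxygens and no other atom. In the carbon ring, C7-C3 and C2-C8 each rise to a double bond and C3-C2 drops to a single bond between them, giving a conjugated diene. Of this reaction's class 57 reactions are computed by us and summarised on a card (the numbers of one class's reactions, counted together); each is, as drawn, a retro-Diels-Alder loss of carbon dioxide from the bicyclic adduct of a 2-pyrone and an alkene; these reactions all start from the adduct of 2-pyrone, methyl 2-pyrone-3-carboxylate or methyl 2-pyrone-5-carboxylate, and a monosubstituted alkene. A barrier counts from the minimum at the reactant end of the path; all energies are electronic, at ωB97M-V/def2-TZVP//B3LYP-D3(BJ)/def2-SVP in the gas phase. 38.5 kcal/mol is the card's median barrier, and 35.9 kcal/mol to 39.8 kcal/mol holds eight of ten of its barriers. On its own members, one left out at a time, the card's estimate errs by 1.1 kcal/mol on the mean and stays within two kcal/mol for 81% of them. For this reaction the estimate, the median of the other members, is 38.4 kcal/mol. The barrier that the calculation finds for this reaction is 38.9 kcal/mol. Among the card's barriers this one lies inside the span that holds eight of ten. The estimate stands 0.5 kcal/mol too low, which is smaller than the 1.1 kcal/mol that the card errs by on the mean. At the saddle point, for C7-C1 eight of ten of the card's reactions have 1.79 Å to 1.84 Å, the card estimates 1.83 Å, and the calculation gives 1.82 Å; for C8-O4 eight of ten of the card's reactions have 2.12 Å to 2.19 Å, the card estimates 2.14 Å, and the calculation gives 2.13 Å.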